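Bonds to make and break, read off `COc1cc[nH:5][c:2](=[O:3])n1.[OH2:1]>>COc1cc[n:5][c:2]([OH:3])n1.[OH2:1]`: H5-O1 and O3-H1 form, H5-N5 and O1-H1 break. The water oxygen O1 takes H5 from N5 and hands H1 to O3 in the same step, and C2-O3 drops to a single bond.

The ring molecule comes in two forms, `COc1cc[nH:5][c:2](=[O:3])n1` and `N#Cc1cc[nH:5][c:2](=[O:3])n1`. The one difference is the group on the ring carbon three bonds from N5 in either direction around the ring: methoxy in the former, cyano in the latter. That carbon is joined to the unlabelled ring nitrogen, and that nitrogen to C2. The group stands on no reacting atom and on no neighbour of one.

Open questions for these notes: how high is the barrier for each member? How far has each of the four bonds come at each transition state? Where does each step end?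

Energies now. Energies are given in electronic energy at ωB97M-V/def2-TZVP//B3LYP-D3(BJ)/ma-def2-SVP (with p functions on hydrogen) in a conductor-like polarizable continuum model of water and a barrier is counted from the separated molecules, unless something else is named; the geometries were optimised in that medium too. Comparing the two groups, the calculation has it that from the cyano member to the methoxy member the barrier in electronic energy above the separated molecules at ωB97M-V/def2-TZVP//B3LYP-D3(BJ)/ma-def2-SVP (with p functions on hydrogen) in a conductor-like polarizable continuum model of water goes up by 2.8 kcal/mol, from 9.8 kcal/mol to 12.6 kcal/mol.

Next, each transition state, bond by bond. By bond order is meant the Wiberg bond order in the IAO basis, by charge the IAO charge, at B3LYP-D3(BJ)/ma-def2-SVP (with p functions on hydrogen). N5 is the ring atom that gives up its hydrogen, so start there. How far has H5-N5 gone? In the computed structures, the share of its change in bond order that H5-N5 has made at the transition state of the methoxy member, 50%, is smaller than that at the transition state of the cyano member, 62%. And the new bond from that same hydrogen to water, H5-O1? Here the share of its change in bond order that H5-O1 has made at the transition state of the methoxy member, 52%, is smaller than that at the transition state of the cyano member, 62%. Now the other hydrogen, starting with the bond that breaks, O1-H1. For this one, the share of its change in bond order that O1-H1 has made at the transition state of the cyano member, 35%, is smaller than that at the transition state of the methoxy member, 56%. What about its counterpart at the carbonyl oxygen, O3-H1? At O3, the share of its change in bond order that O3-H1 has made at the transition state of the cyano member, 35%, is smaller than that at the transition state of the methoxy member, 58%.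

Inside the cyano member alone, H5-O1 is further along than O3-H1 at the transition state of the cyano member, and H5-N5 is further along than O1-H1 at the transition state of the cyano member. For H1 on its way from O1 to O3, O1-H1 and O3-H1 are about equally far along at the transition state of the cyano member. Along the path, the transition state is central in both members.

What charge sits on the two oxygens? At the carbonyl end, the charge on O3 at the transition state of the cyano member, -0.57 e, is more negative than that at the transition state of the methoxy member, -0.53 e. At the water end, the charge on O1 at the transition state of the cyano member, -0.59 e, is more positive than that at the transition state of the methoxy member, -0.73 e. For the remaining atoms, the two members are about the same in the charge on N5 and the charge on H1, all at the transition state.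

Where does the step end? For the two sides of the reaction, the reaction energy in electronic energy between the separate, relaxed molecules of the two sides at ωB97M-V/def2-TZVP//B3LYP-D3(BJ)/ma-def2-SVP (with p functions on hydrogen) in a conductor-like polarizable continuum model of water for the methoxy member, 6.8 kcal/mol, is higher than that for the cyano member, 3.2 kcal/mol.

Does the share of H5-O1 go along with the barrier in this pair?

In this pair the lower barrier in electronic energy above the separated molecules at ωB97M-V/def2-TZVP//B3LYP-D3(BJ)/ma-def2-SVP (with p functions on hydrogen) in a conductor-like polarizable continuum model of water goes with the larger share of its change in bond order that H5-O1 has made at the transition state.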